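`CC(=O)O[C:5]1=[CH:6][CH:9]=[CH:8][C@@H:4]1[SiH3:2]`

I start with the drawing and nothing else. The ring is five-membered. Going round it I meet C4, C5, C6, C9 and C8. The silyl group sits on C4, and C4 is the one saturated ring carbon, carrying a single hydrogen beside Si2. C5 is bonded to C4 on one side and carries the ester group through its oxygen. C8 is bonded to C4 on the other side and carries only hydrogen. The two ring double bonds are C5-C6 and C9-C8. That settles the setting: Si2 has two ring neighbours it can move to, and each one is a path.

I write down the shift to C5, path 2: `CC(=O)O[C:5]1=[CH:6][CH:9]=[CH:8][C@@H:4]1[SiH3:2]>>CC(=O)O[C@@:5]1([SiH3:2])[CH:6]=[CH:9][CH:8]=[CH:4]1`. Si2-C5 forms and Si2-C4 breaks. C4-C8 rises to a double bond, and so does C6-C9. C5-C6 drops to a single bond, and so does C9-C8. C5 ends up holding Si2 and the ester oxygen at once.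

Now the shift to C8, path 1: `CC(=O)O[C:5]1=[CH:6][CH:9]=[CH:8][C@H:4]1[SiH3:2]>>CC(=O)O[C:5]1=[CH:4][C@H:8]([SiH3:2])[CH:9]=[CH:6]1`. The reactant is drawn here as the mirror image of the one above, but either enantiomer can take either path. Si2-C8 forms and Si2-C4 breaks. C4-C5 rises to a double bond, and so does C9-C6. C8-C9 drops to a single bond, and so does C6-C5. C8 ends up holding Si2 and one hydrogen, and C5 keeps its ester oxygen and a double bond, now to C4. So the bond that breaks is shared, and the fork lies in the receiving carbon.

What would one expect from the structures alone? The forecaster pictured one kind of slide on both paths. The forecaster reasoned that C8 would be open to the silicon and that the ester oxygen would stay on a doubly bonded carbon. It reasoned that the ester group on C5 would stand in the way of the silicon on path 2. It reasoned that the ester would be pulled out of conjugation with the ring double bonds on that path. The forecaster expected that path 1 would have the lower barrier.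

Now the energies. Energies are given in electronic energy at ωB97M-V/def2-TZVP//B3LYP-D3(BJ)/def2-SVP in the gas phase, unless something else is named, and a barrier is counted from the reactant at its lowest located minimum. The blind forecast that path 1 would have the lower barrier does not hold: the barrier in electronic energy above the reactant at its lowest located minimum at ωB97M-V/def2-TZVP//B3LYP-D3(BJ)/def2-SVP in the gas phase on path 2, 14.1 kcal/mol, and that on path 1, 13.4 kcal/mol, are about the same.

I go to the saddle points and look at how each one is built. Charges are IAO charges and bond orders are Wiberg bond orders in the IAO basis, at B3LYP-D3(BJ)/def2-SVP. I take the shift to C5 and ask for its two distances to silicon. Si2-C4 at the transition state of path 2, 2.22 Å, is longer than Si2-C5, 2.18 Å. At the transition state of path 2, Si2-C4 and Si2-C5 are about equally far along.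

I do the same for the shift to C8. Si2-C8 at the transition state of path 1, 2.16 Å, and Si2-C4, 2.16 Å, are about the same. At the transition state of path 1, Si2-C4 and Si2-C8 are about equally far along. Where does each saddle point stand on its path? The transition state is central in both paths.

I set the two barriers side by side and commit to what they allow. The barrier in electronic energy above the reactant at its lowest located minimum at ωB97M-V/def2-TZVP//B3LYP-D3(BJ)/def2-SVP in the gas phase of path 1 and that of path 2 lie 0.7 kcal/mol apart, which counts as about the same. Path 1 and path 2 lie too close to name a winner.

What sets the two saddle points apart? I go one question at a time. The shared bond comes up here, Si2-C4. Si2-C4 at the transition state of path 2, 2.22 Å, is longer than that bond at the transition state of path 1, 2.16 Å. Next I ask about the migrating atom itself. The charge on Si2 at the transition state of path 1, 0.70 e, is more positive than that at the transition state of path 2, 0.67 e. Then I turn to the ring carbons that hold it. The shift to C5 has C4 with a charge of -0.25 e at the transition state of path 2 and C5 with a charge of 0.07 e. The shift to C8 has C4 with a charge of -0.27 e at the transition state of path 1 and C8 with a charge of -0.24 e.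

The two products differ as drawn, and I want that on the page too. One has silicon and oxygen on the same ring carbon, and the other has silicon and hydrogen. Now the two sides of each shift. The reaction energy in electronic energy between the separate, relaxed molecules of the two sides at ωB97M-V/def2-TZVP//B3LYP-D3(BJ)/def2-SVP in the gas phase on path 2, 6.1 kcal/mol, is higher than that on path 1, -0.6 kcal/mol.

One comparison remains, from the level of the geometries. The barrier in electronic energy above the reactant at its lowest located minimum at B3LYP-D3(BJ)/def2-SVP in the gas phase on path 1, 15.0 kcal/mol, is lower than that on path 2, 16.1 kcal/mol.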